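Student: What sits where on this ring ketone, and which bonds change when it comes apart?

Tutor: Let us read the drawing group by group: `COC(=O)[C:4]1=[C:5](c2cccc([N+](=O)[O-])c2)[CH2:8][C:2](=[O:6])[CH2:9]1>>COC(=O)[C:4]([C:5](c1cccc([N+](=O)[O-])c1)=[CH2:8])=[CH2:9].[C-:2]#[O+:6]`. C4 carries a methyl ester group and C5 carries a phenyl ring with a nitro group at its meta position; next to these two atoms stand the methylene carbons, C9 on C4 and C8 on C5. The step drawn here, read from left to right, is a cheletropic loss of carbon monoxide from a cyclic ketone to a diene.

The reactant is a ring of five carbon atoms, with C2 as its carbonyl carbon, double-bonded to O6, and with C4 and C5 joined by the ring's carbon-carbon double bond. C2 has C8 on one side and C9 on the other, and each of these two carbons bears two hydrogens. Two bonds break in the step, C8-C2 and C9-C2, and both belong to the carbonyl carbon. C2 leaves with O6 as carbon monoxide, in which C2-O6 is drawn as a triple bond, with a formal negative charge on C2 and a formal positive charge on O6. The other product is an open chain of four carbons, C8, C5, C4 and C9 in that order. In it C8-C5 rises to a double bond and C4-C9 rises to a double bond, while C5-C4 drops to a single bond. C8 and C9 are the methylene ends of the diene, and C5 and C4 are its inner carbons.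

A barrier is counted from the reactant at its lowest located minimum; barriers are told in electronic energy, at B3LYP-D3(BJ)/def2-SVP; every structure stays as optimised in the gas phase; a solvent model changes the energy alone. The barrier of this step is 55.3 kcal/mol in the gas phase, 56.5 kcal/mol in a conductor-like polarizable continuum model of toluene; the shift with the change of medium is +1.2 kcal/mol. Among the steps counted for the class, 453 in all, eight of ten shifts lie from +0.6 kcal/mol to +1.4 kcal/mol, around a median of +1.1 kcal/mol; this step, itself counted, lies within that span. Turning to a further step of this class, add 1.1 kcal/mol to its barrier in the gas phase to estimate the one in the conductor-like model of toluene; that estimate has a margin of 0.5 kcal/mol (so far does the span reach from its median); what the margin covers is the shift's spread among the counted steps, not a model's error. Carried out on this step, the rule gives 55.3 kcal/mol plus 1.1 kcal/mol, that is 56.4 kcal/mol, beside 56.5 kcal/mol computed in the conductor-like model of toluene, so that 0.1 kcal/mol lies between the two, inside the margin; had nothing been added, 1.2 kcal/mol would lie between the two.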